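`C[C:5](C)(C)[C@H:8](N)[CH2:7][O:9]N`

Three methyl groups on C5, an amino group on C8 and an amino group on O9 sit at the reacting atoms of this step: `C[C:5](C)(C)[C@H:8](N)[CH2:7][O:9]N>>C[C:5](C)(C)[CH2:7][C@H:8](N)[O:9]N`. The steps of one class all share one pattern of changing bonds between the same elements; in this step a carbon-carbon bond forms, a carbon-oxygen bond forms, a carbon-carbon bond breaks and a carbon-oxygen bond breaks; the members are steps that start from one molecule, taken from two public data sets and computed anew. Of a structure only the changing bonds, and which of them have an atom in common, decide on membership; 10 non-hydrogen atoms is the largest member's size.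

What is the reactant? It is an open chain with a single tert-butyl group. C5 is the quaternary carbon of that group and is bonded to C8. C8 carries one hydrogen and an amino group, and its other neighbour is the methylene carbon C7. C7 is bonded to O9, and O9 is bonded to the nitrogen of a second amino group.

Which bonds change? Two bonds break, C5-C8 and C7-O9. Two bonds form, C5-C7 and C8-O9. Every reacting atom stands in one bond of each kind.

What is new in the product? The methylene carbon C7 now bears the tert-butyl group. C8 now bears two atoms other than carbon and hydrogen, the nitrogen of its amino group and O9. The product is an isomer of the reactant.

What shape has the transition state? At the saddle point the reacting atoms C5, C7, O9 and C8 form a ring of four atoms.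

Barriers from the minimum at the reactant end of the path, in electronic energy, in the gas phase, on geometries optimised at B3LYP-D3(BJ)/def2-SVP.

From M06-2X/def2-TZVP to ωB97M-V/def2-TZVP this step's barrier goes from 93.9 kcal/mol to 92.9 kcal/mol: by -1.0 kcal/mol. Eight of ten of the 95 steps of its class computed alike show a move between -2.8 kcal/mol and -0.1 kcal/mol, with a median of -1.0 kcal/mol: this step lies inside that span. Here the allowance outweighs the class's median move, -1.0 kcal/mol; what carries over to a next step computed alike is the barrier at M06-2X/def2-TZVP plus the class's median, with an allowance of 1.8 kcal/mol, as an estimate of the barrier at ωB97M-V/def2-TZVP: it held in eight of ten or more of these steps. This step itself: 93.9 kcal/mol at M06-2X/def2-TZVP against 92.9 kcal/mol at ωB97M-V/def2-TZVP, 1.0 kcal/mol apart; with the median added 92.9 kcal/mol, 0.0 kcal/mol apart: within the allowance. This step belongs to the 95 steps counted.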